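Read the groups at the reacting atoms straight off the drawing: `CC(=O)c1ccc([N+:3](=[CH2:5])[CH-:10]/[CH:1]=[CH:6]\[CH3:4])cc1>>CC(=O)c1ccc([N:3]([CH3:5])/[CH:10]=[CH:1]\[CH:6]=[CH2:4])cc1`. What sits on N3 in the reactant? You find three neighbours: the aryl ring, C5 through a double bond and C10 through a single bond. The ring carries an acetyl group para to N3. N3 bears the formal plus charge, C10 bears the formal minus charge, and C5 holds two hydrogens. And at the other end of the chain? C4 is a methyl carbon with three hydrogens, H4 among them, and it is attached to C6, which is joined to C1 by a cis double bond. The step drawn here, read from left to right, is a [1,6] shift of hydrogen from a methyl group, cis to the dipole on the far carbon of the vinyl group, to the methylene end of a vinyl azomethine ylide, giving an N-methyl-1-aminodiene.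

Now turn to the product. What do you see at nitrogen? N3 is a neutral amine nitrogen with three single bonds, to the aryl ring, C5 and C10, and the molecule carries no formal charge. C5 is a methyl carbon with three hydrogens, and C4 is a terminal methylene carbon with two. Which bond is new? H4-C5 forms. Which bond is gone? H4-C4 breaks, as H4 passes from C4 to C5. What happens to the bonds between the heavy atoms? N3-C5 drops to a single bond. Along the chain, C1-C10 rises to a double bond, C6-C1 drops to a single bond and C4-C6 rises to a double bond. The new double bond between C10 and C1 is cis, with N3 and C6 on the same side.

Each reaction energy is taken between the reactant and the product, each at its lowest located minimum; electronic energies in the gas phase are used throughout; the geometries come from B3LYP-D3(BJ)/def2-SVP and stay the same at both levels. The reaction energy of this step is -29.6 kcal/mol at M06-2X/def2-TZVP, -30.7 kcal/mol at ωB97M-V/def2-TZVP: the reaction energy shifts by -1.1 kcal/mol. Among the 127 steps counted for this class, the same change of level shifts the reaction energy by -1.7 kcal/mol in the median, by -2.6 kcal/mol to -1.0 kcal/mol in eight of ten; this step is among those counted and lies inside that span. As to a further step of the class, the reaction energy at ωB97M-V/def2-TZVP is estimated as the one at M06-2X/def2-TZVP less 1.7 kcal/mol, with a margin of 0.9 kcal/mol, that span's farthest reach from its median; what the margin covers is the shift's spread among the counted steps, not the error of either level; a margin of more than half the median (0.9 kcal/mol on 1.7 kcal/mol) leaves the sign of the shift settled in eight cases of ten and its size open between -2.6 kcal/mol and -1.0 kcal/mol: what carries over is which way, not how far. For this step the rule yields -29.6 kcal/mol less 1.7 kcal/mol, that is -31.3 kcal/mol, against -30.7 kcal/mol at ωB97M-V/def2-TZVP, a gap of 0.6 kcal/mol, inside the margin; without the median shift the two values lie 1.1 kcal/mol apart.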